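The drawing `[BH3-:8][NH3+:6].FC(F)[CH:7]=[O:5]>>[BH2:8][NH2:6].FC(F)[CH2:7][OH:5]` puts a difluoromethyl group right next to the reacting carbon C7, along with one hydrogen on that same carbon, while the oxygen O5 at the other end of the carbonyl group carries nothing beyond its double bond to C7. The step drawn here, read from left to right, is a transfer of two hydrogens from an amine borane to a carbonyl group.

The amine borane, `[BH3-:8][NH3+:6]`, has B8 and N6 joined by a single bond. B8 bears three hydrogens and a formal negative charge, and N6 bears three hydrogens and a formal positive charge. No carbon stands on either atom. Of those six hydrogens, two take part: H8 on boron and H6 on nitrogen. The other four stay where they are. The aldehyde, `FC(F)[CH:7]=[O:5]`, has its two fluorines on the carbon beside C7, and they take no part in any bond that changes.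

The reacting atoms make two pairs: N6 and B8 in one molecule, O5 and C7 in the other. H6-N6 breaks and H6-O5 forms, which carries the hydrogen from nitrogen over to oxygen. B8-H8 breaks and H8-C7 forms, which carries the hydrogen from boron over to carbon. C7-O5 drops to a single bond.

What comes out is the alcohol `FC(F)[CH2:7][OH:5]`, whose C7 now bears two hydrogens and the difluoromethyl group and whose O5 bears the former H6. Beside it stands `[BH2:8][NH2:6]`, where B8 and N6 remain joined, each bears two hydrogens, and neither carries a formal charge.

On geometries from B3LYP-D3(BJ)/def2-SVP throughout: electronic energies in the gas phase, with barriers from the complex of the two partners. A complex of the two molecules lies 6.8 kcal/mol below them at B3LYP/def2-SVP, and the saddle point 3.6 kcal/mol below them: counted from the separated molecules the barrier would be negative, so the barriers here count from the complex. Keep basis-set superposition in mind: with a double-zeta basis, partners that sit close use each other's basis functions, so the complex and the saddle point both come out a few kcal/mol too low relative to the separated molecules. The barrier of this step: 3.2 kcal/mol at B3LYP/def2-SVP; 2.6 kcal/mol at B3LYP-D3(BJ)/def2-SVP; the move, -0.6 kcal/mol. For that change the class's median is -1.3 kcal/mol over 155 steps computed alike; eight of ten lie between -2.3 kcal/mol and -0.7 kcal/mol; this step lies over the upper end of that span. Add the class's median to a barrier at B3LYP/def2-SVP: in eight of ten or more of these steps the sum lay within 1.0 kcal/mol of the barrier at B3LYP-D3(BJ)/def2-SVP; on a next step of the class allow for as much. On this step itself 3.2 kcal/mol with the median added gives 1.9 kcal/mol, 0.7 kcal/mol from the 2.6 kcal/mol at B3LYP-D3(BJ)/def2-SVP: within that allowance; the allowance is the longer of the span's two sides, so a step beyond the span's nearer end can still lie within the allowance; without the median added the miss is 0.6 kcal/mol; this step is one of the 155 steps counted.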